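What sits on the reacting atoms of `C/[CH:9]=[N+:5](/C)[O-:6].c1coc([C:2]#[CH:7])c1>>C[C@@H:9]1[N:5](C)[O:6][C:2](c2ccco2)=[CH:7]1`? C9 carries a methyl group and a hydrogen and is double-bonded to N5, which bears a positive formal charge, another methyl group and O6, with its negative formal charge. In the alkyne, C2 carries a furan ring and C7 a hydrogen. Two bonds form, C9-C7 and O6-C2, and a five-membered ring closes in the drawn product. C9-N5 drops to a single bond, and the triple bond C7-C2 is a double bond on the product side.

As drawn, from left to right, this step is a 1,3-dipolar cycloaddition of a nitrone to an alkyne.

The saddle point and the minima on both sides were optimised at B3LYP-D3(BJ)/def2-SVP, and at that saddle point the reacting atoms form a ring of five atoms. Each of the other levels supplies single-point energies on those structures. A sceptic has two questions here. How much does the barrier depend on the level named beside it? And what does the dispersion term contribute?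

Any energy needs its terms stated: unless something else is named, barriers are counted from the separated molecules and given in electronic energy, in the gas phase, at B3LYP-D3(BJ)/def2-SVP.

The dispersion term comes up for inspection now. At B3LYP-D3(BJ)/def2-SVP, in electronic energy, the D3(BJ) dispersion term lowers the barrier, counted from the separated molecules, by 6.7 kcal/mol.

Keep the structures and change the level: what happens to the number? The inquiry starts with a change of both functional and basis set. From B3LYP-D3(BJ)/def2-SVP to PBE0-D3(BJ)/def2-TZVP//B3LYP-D3(BJ)/def2-SVP the barrier, counted from the separated molecules, rises by 2.8 kcal/mol; both barriers are in electronic energy in the gas phase.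

The next two levels share a functional and differ in basis set, so each needs its own check. From B3LYP-D3(BJ)/def2-SVP to ωB97X-D/def2-SVP//B3LYP-D3(BJ)/def2-SVP the barrier, counted from the separated molecules, rises by 3.1 kcal/mol; both barriers are in electronic energy in the gas phase. From B3LYP-D3(BJ)/def2-SVP to ωB97X-D/def2-TZVP//B3LYP-D3(BJ)/def2-SVP the barrier, counted from the separated molecules, rises by 7.8 kcal/mol; both barriers are in electronic energy in the gas phase.

One level remains to be examined. From B3LYP-D3(BJ)/def2-SVP to ωB97M-V/def2-TZVP//B3LYP-D3(BJ)/def2-SVP the barrier, counted from the separated molecules, rises by 5.8 kcal/mol; both barriers are in electronic energy in the gas phase.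

Those are differences, and the barriers themselves are still to be stated. The reference point is a barrier of 8.8 kcal/mol above the separated molecules, in electronic energy at B3LYP-D3(BJ)/def2-SVP in the gas phase. With the dispersion term left out, the calculation has a barrier of 15.5 kcal/mol above the separated molecules, in electronic energy at B3LYP/def2-SVP//B3LYP-D3(BJ)/def2-SVP in the gas phase. The next entry is a barrier of 11.6 kcal/mol above the separated molecules, in electronic energy at PBE0-D3(BJ)/def2-TZVP//B3LYP-D3(BJ)/def2-SVP in the gas phase. The pair sharing a functional opens with a barrier of 11.9 kcal/mol above the separated molecules, in electronic energy at ωB97X-D/def2-SVP//B3LYP-D3(BJ)/def2-SVP in the gas phase. Its partner has a barrier of 16.6 kcal/mol above the separated molecules, in electronic energy at ωB97X-D/def2-TZVP//B3LYP-D3(BJ)/def2-SVP in the gas phase. The series closes with a barrier of 14.6 kcal/mol above the separated molecules, in electronic energy at ωB97M-V/def2-TZVP//B3LYP-D3(BJ)/def2-SVP in the gas phase.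

What of the whole step, from one side of the arrow to the other? The same order of levels applies, starting from a -47.6 kcal/mol reaction energy between the separate, relaxed molecules of the two sides, in electronic energy at B3LYP-D3(BJ)/def2-SVP in the gas phase. With the dispersion term left out, the step has a -41.5 kcal/mol reaction energy between the separate, relaxed molecules of the two sides, in electronic energy at B3LYP/def2-SVP//B3LYP-D3(BJ)/def2-SVP in the gas phase. Next stands a -49.6 kcal/mol reaction energy between the separate, relaxed molecules of the two sides, in electronic energy at PBE0-D3(BJ)/def2-TZVP//B3LYP-D3(BJ)/def2-SVP in the gas phase. The pair sharing a functional has a -53.0 kcal/mol reaction energy between the separate, relaxed molecules of the two sides, in electronic energy at ωB97X-D/def2-SVP//B3LYP-D3(BJ)/def2-SVP in the gas phase and a -46.2 kcal/mol reaction energy between the separate, relaxed molecules of the two sides, in electronic energy at ωB97X-D/def2-TZVP//B3LYP-D3(BJ)/def2-SVP in the gas phase. The last entry is a -48.8 kcal/mol reaction energy between the separate, relaxed molecules of the two sides, in electronic energy at ωB97M-V/def2-TZVP//B3LYP-D3(BJ)/def2-SVP in the gas phase.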